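Drawings come before any claim. `C[C:3](C)=[NH:10].C1[C:15](=[NH:9])[CH2:2]1>>C[C:3](C)([NH2:10])[CH2:2]C[C:15]#[N:9]` is the first reaction and `C/[CH:14]=[C-:13]/[NH+:4]=[C:8](\C)O>>C[C:14]#[C:13][NH:4][CH:8](C)O` is the second reaction. How far apart do the two barriers lie, that of the addition of a ring imine to an open imine and that of the hydrogen shift inside a single chain with two formal charges, when they are counted in electronic energy and when they are counted in free energy, and which of the two is then the higher?

Nothing is granted until the atoms have been checked one by one. The first reaction starts from two molecules. One is `C[C:3](C)=[NH:10]`: C3 bears two methyl groups and is doubly bonded to N10, and N10 carries one hydrogen. The other is `C1[C:15](=[NH:9])[CH2:2]1`, a ring of three carbon atoms in which C15 is doubly bonded, outside the ring, to N9; N9 carries H9, and C2 is one of the two ring methylene groups next to C15. On the way to `C[C:3](C)([NH2:10])[CH2:2]C[C:15]#[N:9]` two bonds form and two bonds break. C3-C2 forms and joins the two carbon skeletons. N10-H9 forms, and N10 now carries two hydrogens. C2-C15 breaks, and with it the three-membered ring opens. N9-H9 breaks, and N9 is left with no hydrogen. C3-N10 drops to a single bond. The double bond between C15 and N9 is drawn triple in the product, the triple bond of a cyano group. At the saddle point the reacting atoms, C3, N10, H9, N9, C15 and C2, make up a ring of six atoms. What stands at the end is one open chain: C3 with its two methyl groups and an amino group, then C2, then the other former ring methylene, then the cyano carbon C15. Count the hydrogens on nitrogen as a check: two at the start, one on N10 and H9 on N9; two at the end, both on N10. The small ring is gone, both imine groups are gone, and an amine and a nitrile stand in their place.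

The second reaction starts from one molecule, `C/[CH:14]=[C-:13]/[NH+:4]=[C:8](\C)O`. Its chain runs from a methyl group to C14, which carries H14, across a double bond to C13, on to N4, and across another double bond to C8, which bears a methyl group and a hydroxyl group. C13 is drawn with a negative formal charge and N4, which carries a hydrogen of its own, with a positive one. One bond forms and one bond breaks. C8-H14 forms and C14-H14 breaks: H14 leaves one carbon and arrives at another. C8-N4 drops to a single bond. The double bond between C14 and C13 is drawn triple in the product `C[C:14]#[C:13][NH:4][CH:8](C)O`. There N4 stands between an alkyne carbon and C8, and C8 holds four single bonds, to N4, the former H14, the methyl group and the hydroxyl group. The check on the charges: one plus and one minus at the start cancel, and the product is drawn with none, so the molecule is neutral on both sides. One molecule went in and one molecule stands at the end.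

Set side by side, the drawings part in much. The first reaction makes a new carbon-carbon bond and opens a ring; the second makes no such bond and has no ring to open. The second carries formal charges at the start; the first has none anywhere. In the first reaction H9 goes from nitrogen to nitrogen. In the second reaction H14 goes from carbon to carbon. The drawings also share several things. Each reaction moves exactly one hydrogen. Each turns a carbon-nitrogen double bond into a single bond, and each ends with a triple bond that was a double bond at the start.

Counting the molecules on each left-hand side, the first reaction starts from two molecules, the second reaction from one; in both a hydrogen is among the atoms whose bonds form or break. The first reaction's barriers are counted from the separated molecules, the second's from the minimum at the reactant end of the path; all stand at ωB97M-V/def2-TZVP on geometries from B3LYP-D3(BJ)/def2-SVP in the gas phase. A frequency calculation at B3LYP-D3(BJ)/def2-SVP gives the zero-point and thermal terms; the temperature is 298.15 K. The barrier of the first reaction, kind by kind, in kcal/mol: 32.0 (electronic energy), 30.8 (with zero-point energy), 30.2 (enthalpy), 43.3 (free energy, harmonic, 1 atm), 41.5 (free energy, low modes after Grimme, 1 M). For the second reaction, in kcal/mol: 31.2 in electronic energy, 28.8 with zero-point energy, 28.1 as an enthalpy, 30.3 as a free energy (harmonic, 1 atm), 29.7 as a free energy (low modes after Grimme, 1 M). At 298.15 K a move of the standard state from 1 atm to 1 M takes 1.9 kcal/mol (RT ln 24.46) off a free-energy barrier where two molecules become one saddle point, as in the first reaction; where one species goes in, as in the second reaction, it changes nothing. Apart from the standard state, the last step moves the first reaction's barrier by about 0.0 and the second's by about -0.7 kcal/mol: the low modes' treatment after Grimme.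

Set the two-molecule hydrogen transfer among its kin: the first reaction's step from enthalpy to free energy (harmonic, 1 atm), +13.1 kcal/mol, lies between the first and the last tenth of the 206 reactions from two molecules, where a hydrogen goes from nitrogen to nitrogen: median +12.4, first and last tenth +11.4 and +13.5 kcal/mol. For the one-molecule shift of H14 there is a like test: +2.2 kcal/mol is the second reaction's step from enthalpy to free energy (harmonic, 1 atm); the 830 reactions from one molecule, where a hydrogen goes from carbon to carbon, have a median of +0.2, with the first tenth at -0.9 and the last at +1.4 kcal/mol: it lies above the last. Now the ring imine with its partner beside the lone chain: from enthalpy to free energy (harmonic, 1 atm) the first reaction's barrier shifts by +13.1 and the second reaction's by +2.2 kcal/mol; 10.9 kcal/mol lies between the two steps, and the higher one is the first reaction's. Where C3-C2 forms, two molecules are one structure at the saddle point. Of the first reaction's step of +13.1 kcal/mol from enthalpy to free energy (harmonic, 1 atm), translation gives +10.7, rotation +5.7, the vibrations -3.3 kcal/mol. The chain that hands H14 from C14 to C8 is one molecule and still one structure at its saddle point. The second reaction's step from enthalpy to free energy (harmonic, 1 atm), +2.2 kcal/mol, by its parts: 0.0 from translation, 0.0 from rotation, +2.2 kcal/mol from vibrations. Side by side, of the two steps from enthalpy to free energy, the motion of whole molecules (translation and rotation) gives +16.4 in the first reaction and 0.0 kcal/mol in the second reaction: in the first reaction the vibrations give back a part of what the lost motion costs. Checked against other pairs, as in 100 of 100 pairs of this kind, the reaction from two molecules has the higher step from enthalpy to free energy. Where two molecules must meet, the saddle point has less freedom of motion than the separate molecules; the entropy lost, times the temperature, adds to the free-energy barrier. Back to the opening question on the addition and the shift: the two barriers, within 1.0 kcal/mol of each other in electronic energy, lie 11.8 kcal/mol apart in free energy (low modes after Grimme, 1 M), the first reaction's the higher.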